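`C1CC1[C:7]([CH:5]=[CH2:6])=[O:8].C1C[CH:9]=[CH:4]1>>C1CC1[C:7]1=[CH:5][CH2:6][C@H:4]2CC[C@H:9]2[O:8]1`

`c1coc([C:7]([CH:5]=[CH2:6])=[O:8])c1.C1C[CH:9]=[CH:4]1>>c1coc([C:7]2=[CH:5][CH2:6][C@H:4]3CC[C@H:9]3[O:8]2)c1`

Taken from left to right as drawn, the one reaction is a hetero-Diels-Alder reaction of a heterodiene with an alkene and so is the other.

One group separates the two reactions: the cyclopropyl member has a cyclopropyl ring on C7, and the 2-furyl member has a 2-furyl ring on that same atom. The left-hand side of each reaction shows two molecules. One is a vinyl ketone, in which C7 is the carbonyl carbon, double-bonded to O8 and single-bonded to C5, and C6 is the terminal methylene carbon of the vinyl unit. The other is cyclobutene, with C4 and C9 as its two alkene carbons. The right-hand side shows one molecule with two fused rings: a six-membered ring of O8, C7, C5, C6, C4 and C9, which shares C4-C9 with the four-membered ring. In both members, two bonds form: C6-C4 and O8-C9. C7-O8 drops to a single bond, C6-C5 drops to a single bond, and C4-C9 drops to a single bond. C5-C7 rises to a double bond. The changed group sits directly on C7, an atom whose bonds change. On the left-hand side that atom is the carbonyl carbon; on the right-hand side it is the ring carbon between O8 and C5.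

Lower means more negative or less positive, and a lower member is named only where the two differ by more than 1.0 kcal/mol; structures are not part of the comparison: reactants and products are those optimised at B3LYP-D3(BJ)/def2-SVP for both levels; either member's reaction energy is a difference between the separate, relaxed molecules of the two sides: right-hand side less left-hand side; gas phase and electronic energy are common to the four reaction energies.

The cyclopropyl member has a reaction energy of -34.6 kcal/mol at B3LYP-D3(BJ)/def2-SVP, the 2-furyl member one of -35.8 kcal/mol; the two differ by 1.2 kcal/mol, with the 2-furyl member the lower.

At ωB97M-V/def2-TZVP the reaction energy of the cyclopropyl member is -32.8 kcal/mol and that of the 2-furyl member -34.7 kcal/mol; the 2-furyl member's reaction energy is the lower of the two, by 1.9 kcal/mol.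

Subtracting the cyclopropyl member's reaction energy from the 2-furyl member's gives the energy of a formal exchange: the 2-furyl member's reaction forwards, the cyclopropyl member's backwards.

The step from B3LYP-D3(BJ)/def2-SVP to ωB97M-V/def2-TZVP changes the reaction energy of the cyclopropyl member by +1.8 kcal/mol and that of the 2-furyl member by +1.1 kcal/mol; the difference between the two changes by 0.7 kcal/mol, from -1.2 kcal/mol to -1.9 kcal/mol.

For this class the count runs over 112 pairs, which draw on 141 reactions: by size, reaction energies shift by 0.7 kcal/mol in the median and differences change by 0.2 kcal/mol; eight in ten differences change by no more than 0.6 kcal/mol; of 76 pairs with a lower member at B3LYP-D3(BJ)/def2-SVP, that member is still the lower at ωB97M-V/def2-TZVP in 74, the other one in none, and the call is too close in 2; this pair was itself counted.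

For a pair of the class that was not counted, the difference at B3LYP-D3(BJ)/def2-SVP is kept as the estimate at ωB97M-V/def2-TZVP, with 0.6 kcal/mol either way covering eight cases out of ten; of the 76 ranked pairs the ranking survives in 74; single reaction energies are shifted at least twice as much, 0.7 kcal/mol against 0.2 kcal/mol in the median; agreement between the two settings is counted; the accuracy of either level is a separate matter.

This pair: a change of 0.7 kcal/mol in the difference, outside the 0.6 kcal/mol that covers eight pairs in ten; at B3LYP-D3(BJ)/def2-SVP as at ωB97M-V/def2-TZVP, the lower reaction energy belongs to the 2-furyl member.

How often such an estimate holds was counted on some computed cases of the class; for further cases it may hold less often.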